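How much does the group on the carbon next to the aldehyde carbon change the barrier when this bromodiene adds to an aldehyde?

Let us begin with the drawing, taking one of the six members as our example: `Br[C:5]([CH:4]=[CH2:9])=[CH2:8].FC(F)(F)c1cccc(C[CH:1]=[O:2])c1>>FC(F)(F)c1cccc(C[C@@H:1]2[CH2:8][C:5](Br)=[CH:4][CH2:9][O:2]2)c1`. Look at the diene first, `[CH2:9]=[CH:4][C:5](=[CH2:8])Br`. Bromine sits on C5, one of its two inner carbons. C8 is the methylene end bonded to C5, and C9 is the methylene end bonded to C4. Now look at the aldehyde, `[O:2]=[CH:1]Cc1cccc(C(F)(F)F)c1`. C1 carries O2 and one hydrogen, and its remaining neighbour is a methylene group. That methylene is where the members differ. The diene is the same throughout, and so are the atoms that react.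

Two bonds form: C8-C1 and C9-O2. These close a ring of six atoms, running through C1, C8, C5, C4, C9 and O2. Within that ring, C5-C4 rises to a double bond. C8-C5 drops to a single bond, C4-C9 drops to a single bond, and C1-O2 drops to a single bond. Bromine stays on C5, as the product `FC(F)(F)c1cccc(C[C@@H]2CC(Br)=CCO2)c1` shows.

Next, what hangs on the methylene next to C1? In three members it bears a benzene ring. These are the 3-(trifluoromethyl)phenyl member, the 4-(trifluoromethyl)phenyl member and the 4-cyanophenyl member. The two trifluoromethyl rings differ only in where that group stands on the ring, and the third ring has a cyano group across from the methylene. In the other three members, the methylene is bonded directly to an atom other than carbon. The fluoro member, `O=CCF`, has fluorine there. The ethoxy member, `CCOCC=O`, has an oxygen carrying an ethyl group. The methoxycarbonyloxy member, `COC(=O)OCC=O`, has an oxygen attached to a second carbonyl group. So the series falls into two groups of three as drawn.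

What should these drawings lead us to anticipate? The forecaster reasoned that the aldehyde would be the accepting partner. It reasoned that the barrier would fall as the carbonyl became a better acceptor. The forecaster expected the lowest barrier for the fluoro member, with fluorine as the strongest inductive pull. The methoxycarbonyloxy member should come next, since an acylated oxygen should withdraw strongly. The ethoxy member should follow, because its alkyl partner would make that oxygen more donating. The forecaster expected the three aryl members to sit above these, with their rings diluting the effect by distance. It thought that a para cyano group would withdraw more than a trifluoromethyl group, which would put the 4-cyanophenyl member lowest of the three. It reasoned that a para trifluoromethyl ring should pass on its pull better than a meta one, and it expected the 3-(trifluoromethyl)phenyl member to be the highest of all six.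

Now we can turn to the calculation: what follows is electronic energy at ωB97M-V/def2-TZVP on geometries from B3LYP-D3(BJ)/def2-SVP in the gas phase, with each barrier counted from the separated molecules, wherever nothing else is named. On the barriers, the blind forecast that the barriers would rise in the order the fluoro member, the methoxycarbonyloxy member, the ethoxy member, the 4-cyanophenyl member, the 4-(trifluoromethyl)phenyl member and the 3-(trifluoromethyl)phenyl member stays open: the calculation does not settle it: in rising order of the barrier in electronic energy above the separated molecules at ωB97M-V/def2-TZVP//B3LYP-D3(BJ)/def2-SVP in the gas phase: the 4-(trifluoromethyl)phenyl member, 23.0 kcal/mol, and the fluoro member, 23.0 kcal/mol, and the 4-cyanophenyl member, 23.1 kcal/mol, and the 3-(trifluoromethyl)phenyl member, 23.2 kcal/mol, and the methoxycarbonyloxy member, 23.7 kcal/mol, and the ethoxy member, 23.9 kcal/mol, about the same. These barriers span a range of 0.9 kcal/mol between the lowest and the highest value of the barrier in electronic energy above the separated molecules at ωB97M-V/def2-TZVP//B3LYP-D3(BJ)/def2-SVP in the gas phase in the series.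

Which other quantity changes from member to member? Let us take one at a time, beginning with the reaction energy. For the first of the aryl aldehydes, the calculation gives a reaction energy of -30.2 kcal/mol in electronic energy between the separate, relaxed molecules of the two sides at ωB97M-V/def2-TZVP//B3LYP-D3(BJ)/def2-SVP in the gas phase for the 3-(trifluoromethyl)phenyl member. Moving the trifluoromethyl group along the ring brings a reaction energy of -30.4 kcal/mol in electronic energy between the separate, relaxed molecules of the two sides at ωB97M-V/def2-TZVP//B3LYP-D3(BJ)/def2-SVP in the gas phase for the 4-(trifluoromethyl)phenyl member. With a cyano group on the ring comes a reaction energy of -30.4 kcal/mol in electronic energy between the separate, relaxed molecules of the two sides at ωB97M-V/def2-TZVP//B3LYP-D3(BJ)/def2-SVP in the gas phase for the 4-cyanophenyl member. Turning to the aldehydes with a heteroatom on the methylene, we meet a reaction energy of -29.9 kcal/mol in electronic energy between the separate, relaxed molecules of the two sides at ωB97M-V/def2-TZVP//B3LYP-D3(BJ)/def2-SVP in the gas phase for the ethoxy member. Fluorine in that place goes with a reaction energy of -31.0 kcal/mol in electronic energy between the separate, relaxed molecules of the two sides at ωB97M-V/def2-TZVP//B3LYP-D3(BJ)/def2-SVP in the gas phase for the fluoro member. The aldehyde with the second carbonyl group comes in at a reaction energy of -29.7 kcal/mol in electronic energy between the separate, relaxed molecules of the two sides at ωB97M-V/def2-TZVP//B3LYP-D3(BJ)/def2-SVP in the gas phase for the methoxycarbonyloxy member.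

Next comes the saddle point itself, and here one convention applies: by bond order is meant the Wiberg bond order in the IAO basis, by charge the IAO charge, at B3LYP-D3(BJ)/def2-SVP. The optimised aryl structures have 2.03 Å for C8-C1 and 2.07 Å for C9-O2 at the transition state of the 3-(trifluoromethyl)phenyl member, 2.03 Å for C8-C1 and 2.07 Å for C9-O2 at the transition state of the 4-(trifluoromethyl)phenyl member and 2.02 Å for C8-C1 and 2.08 Å for C9-O2 at the transition state of the 4-cyanophenyl member. C8-C1 is further along than C9-O2 at the transition state of the 4-cyanophenyl member. The heteroatom aldehydes come with 2.04 Å for C8-C1 and 2.06 Å for C9-O2 at the transition state of the ethoxy member, 2.03 Å for C8-C1 and 2.09 Å for C9-O2 at the transition state of the fluoro member and 2.01 Å for C8-C1 and 2.08 Å for C9-O2 at the transition state of the methoxycarbonyloxy member.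

Where does each saddle point lie along its path? The transition state of the fluoro member is early. The transition state of the ethoxy member is central, and the transition state of the methoxycarbonyloxy member is central. The transition state of the 3-(trifluoromethyl)phenyl member is central, the transition state of the 4-(trifluoromethyl)phenyl member is central, and the transition state of the 4-cyanophenyl member is central.

Finally, look at the two atoms of the carbonyl. Among the aryl aldehydes, C1 bears a charge of 0.17 e on C1 at the transition state of the 3-(trifluoromethyl)phenyl member, a charge of 0.17 e on C1 at the transition state of the 4-(trifluoromethyl)phenyl member and a charge of 0.17 e on C1 at the transition state of the 4-cyanophenyl member. The heteroatom aldehydes have a charge of 0.17 e on C1 at the transition state of the ethoxy member, a charge of 0.15 e on C1 at the transition state of the fluoro member and a charge of 0.15 e on C1 at the transition state of the methoxycarbonyloxy member. At the oxygen, the calculation finds a charge of -0.45 e on O2 at the transition state of the fluoro member, alongside a charge of -0.46 e on O2 at the transition state of the 4-cyanophenyl member.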